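The forecaster in this case could see the structures, the bonds that change, the level and the medium. It could see no length, no charge and no energy from the calculation. The reaction as drawn is `COC(=O)C[N+:1](=[CH2:3])[O-:6].COC(=O)[CH:4]=[CH2:2]>>COC(=O)C[N:1]1[CH2:3][C@@H:4](C(=O)OC)[CH2:2][O:6]1`. The step drawn here, read from left to right, is a 1,3-dipolar cycloaddition of a nitrone to an alkene. Partner A is `[CH2:3]=[N+:1]([O-:6])CC(=O)OC`, which bears N1, C3 and O6, and partner B is `[CH2:2]=[CH:4]C(=O)OC`, which bears C2 and C4.

In partner A, N1 carries a formal positive charge and is bonded to the methylene carbon C3, to O6 with its formal negative charge, and to a methylene group bearing an ester. In partner B the ester group sits on C4, and C2 is the methylene end. C3-C4 and O6-C2 are the two bonds that form. C3-N1 and C4-C2 each drop to a single bond. The product is a ring of five atoms, running N1, C3, C4, C2, O6.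

The forecaster reasoned that the ester would make C2 the more electrophilic carbon of the alkene and that the oxygen end would lead. C4 was thought to be the less electrophilic carbon. The forecaster expected O6-C2 to be the shorter and more developed of the two forming bonds at the transition state. It expected both bonds to be long there. The forecaster concluded that the transition state would be central in bond order. The forecaster mistakenly judged this joining of the ends to be the electronically less favourable one, because the ester would stand away from the carbon attacked by oxygen; in fact the polarities match, as the nitrone's nucleophilic oxygen meets the alkene's electrophilic carbon. It expected this supposed disadvantage to push the barrier upward. It expected the entropy cost of joining two molecules to add to the barrier in free energy as well.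

The calculation locates a saddle point of the exo form, with the ester carbonyl of partner B s-cis to the C4-C2 double bond and with the reacting atoms in a ring of five. It has a single imaginary frequency of 366i cm-1, and along the path the bonds change in one stage. On the carbon-carbon side the optimised structure has C3-C4 at 2.28 Å at the transition state. The forecast of 2.30 Å for C3-C4 was 0.02 Å too long, which counts as a hit. On the carbon-oxygen side the same structure shows O6-C2 at 1.99 Å, and the forecast of 2.06 Å for O6-C2 was 0.07 Å too long, which counts as a hit. The product carries C3-C4 at 1.56 Å at the product end of the path and O6-C2 at 1.44 Å.

The question of how far the bonds have come needs a convention. The charges are IAO charges and the bond orders are of Wiberg's kind, in the IAO basis, at B3LYP-D3(BJ)/def2-SVP. The bond order of O6-C2 at the transition state, 0.42, is larger than that of C3-C4, 0.32. Within the partners, the saddle point has a bond order of 1.42 for C3-N1 at the transition state, a bond order of 1.46 for C4-C2 and a bond order of 1.18 for N1-O6. C3-C4 stands at 33% of its change in bond order, and O6-C2 stands at 42% of its change in bond order. The two forming bonds have made 37% of their change in bond order on average. The blind forecast that the transition state would be central does not hold: the saddle point is early. In the motion across the saddle point, C3-C4 makes up 59% of the stretching of the two forming bonds in the imaginary mode, and O6-C2 makes up 41% of the stretching of the two forming bonds in the imaginary mode. As for the flow of charge between the molecules, partner A has given up 0.08 e of charge at the transition state, and partner B has taken up 0.08 e of charge at the transition state.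

Energies remain to be discussed. The level is ωB97X-D/def2-TZVP//B3LYP-D3(BJ)/def2-SVP in the gas phase, the energies are given in free energy (low modes after Grimme, 1 M) and a barrier is counted from the separated molecules, unless something else is named. The electronic distortion energy of partner A at B3LYP-D3(BJ)/def2-SVP in the gas phase, 12.7 kcal/mol, is larger than that of partner B, 7.9 kcal/mol. Set against this cost stands an electronic interaction energy of -18.7 kcal/mol between the two distorted partners at the transition state at B3LYP-D3(BJ)/def2-SVP in the gas phase. Over the whole step the result is a -15.3 kcal/mol reaction energy in free energy (low modes after Grimme, 1 M) between the separate, relaxed molecules of the two sides at ωB97X-D/def2-TZVP//B3LYP-D3(BJ)/def2-SVP in the gas phase. For the climb to the saddle point the calculation gives a 21.9 kcal/mol barrier in free energy (low modes after Grimme, 1 M) above the separated molecules at ωB97X-D/def2-TZVP//B3LYP-D3(BJ)/def2-SVP in the gas phase. The blind forecast of 25.5 kcal/mol for the barrier in free energy (low modes after Grimme, 1 M) above the separated molecules at ωB97X-D/def2-TZVP//B3LYP-D3(BJ)/def2-SVP in the gas phase was 3.6 kcal/mol too high.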